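`COC(=O)[C:8]1=[C:1](C(=O)C(F)(F)F)[C@@H:5]2O[C@H:4]1[CH:7]=[CH:3]2`

The bonds to watch are C5-C3 and C4-C7, the two that have to break in `COC(=O)[C:8]1=[C:1](C(=O)C(F)(F)F)[C@@H:5]2O[C@H:4]1[CH:7]=[CH:3]2>>COC(=O)[c:8]1[c:1](C(=O)C(F)(F)F)[cH:5]o[cH:4]1.[CH:3]#[CH:7]`. As drawn, from left to right, this step is a retro-Diels-Alder loss of an alkyne from a 7-oxanorbornadiene to a furan.

On the left, the oxygen bridges C4 and C5, C1 carries the trifluoroacetyl group and C8 carries the ester group. On the right, C1, C8, C4, C5 and the oxygen make up the five-membered ring of the furan `COC(=O)[c:8]1[cH:4]o[cH:5][c:1]1C(=O)C(F)(F)F`, and C3 and C7 leave as `[CH:3]#[CH:7]`. In that ring, C5-C1 and C8-C4 gain double-bond character and C1-C8 drops to a single bond. C7-C3 is drawn double on the left and triple on the right.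

The saddle point of this step and the minima on both sides were optimised at B3LYP-D3(BJ)/def2-SVP in the gas phase, and every other level here is a single point on those geometries. For a chemist hoping to unmask a furan this way, two things are open. How high is the barrier to losing the alkyne? And how far does that number differ from one level to the next?

Barriers are counted from the reactant at its lowest located minimum; unless something else is named they are given in electronic energy, in the gas phase, at B3LYP-D3(BJ)/def2-SVP. The calculation gives a barrier in electronic energy above the reactant at its lowest located minimum at B3LYP-D3(BJ)/def2-SVP in the gas phase that comes to 36.0 kcal/mol. Next comes a barrier in electronic energy above the reactant at its lowest located minimum at B3LYP-D3(BJ)/6-31G(d)//B3LYP-D3(BJ)/def2-SVP in the gas phase that comes to 37.9 kcal/mol. The remaining single point, with a different functional and a different basis set, brings a barrier in electronic energy above the reactant at its lowest located minimum at ωB97X-D/6-311+G(d,p)//B3LYP-D3(BJ)/def2-SVP in the gas phase that comes to 41.9 kcal/mol.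

Now the other end of the path, with the furan and the alkyne set against the reactant. The geometry's own level has a reaction energy in electronic energy between the separate, relaxed molecules of the two sides at B3LYP-D3(BJ)/def2-SVP in the gas phase that comes to 15.1 kcal/mol. The first single point returns a reaction energy in electronic energy between the separate, relaxed molecules of the two sides at B3LYP-D3(BJ)/6-31G(d)//B3LYP-D3(BJ)/def2-SVP in the gas phase that comes to 18.5 kcal/mol. The second returns a reaction energy in electronic energy between the separate, relaxed molecules of the two sides at ωB97X-D/6-311+G(d,p)//B3LYP-D3(BJ)/def2-SVP in the gas phase that comes to 16.2 kcal/mol.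

How far does each single point lie from the geometry's own level on the barrier? Set against B3LYP-D3(BJ)/def2-SVP, B3LYP-D3(BJ)/6-31G(d)//B3LYP-D3(BJ)/def2-SVP raises the barrier, counted from the reactant at its lowest located minimum, by 1.9 kcal/mol, both in electronic energy in the gas phase. For the remaining single point, set against B3LYP-D3(BJ)/def2-SVP, ωB97X-D/6-311+G(d,p)//B3LYP-D3(BJ)/def2-SVP raises the barrier, counted from the reactant at its lowest located minimum, by 5.9 kcal/mol, both in electronic energy in the gas phase.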